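`C/[N:6]=[N:4]/[C:2]1(C)CN[C:7]1=O`

The bonds change within a ring of four atoms at the saddle point: C2, N4, N6 and C7. In the reactant `C/[N:6]=[N:4]/[C:2]1(C)CN[C:7]1=O`, C2 is a ring carbon of a four-membered lactam and carries a methyl group and the azo nitrogen N4, which is doubly bonded to N6; N6 bears a methyl group of its own. C7 is the carbonyl carbon of the lactam, bonded to C2 and to the ring nitrogen. In the product `C[N:6]1[N:4]=[C:2](C)CN[C:7]1=O`, C7 has left C2 and sits on N6. Thus C7-C2 breaks and N6-C7 forms, a shift of the acyl carbon from C2 across N4 to N6. The double bond moves with it. C2-N4 rises to a double bond, and N6-N4 drops to a single bond. The small ring of the reactant opens, and a six-membered ring results that holds both nitrogens of the former azo group, the carbonyl carbon, the amide nitrogen, the methylene group and C2.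

How high is the saddle point of such a shift above the reactant minimum, and how does the number move when the level of theory is changed? A convention comes before any energy: barriers are counted from the minimum at the reactant end of the path; unless something else is named they are given in electronic energy, in the gas phase, at B3LYP-D3(BJ)/def2-SVP. The geometries of the saddle point and of the minima on both sides were optimised at B3LYP-D3(BJ)/def2-SVP, and every other level is a single point on those geometries. For the climb, the calculation gives a barrier of 42.6 kcal/mol in electronic energy above the minimum at the reactant end of the path at B3LYP-D3(BJ)/def2-SVP in the gas phase. With the dispersion term left out, the calculation gives a barrier of 42.9 kcal/mol in electronic energy above the minimum at the reactant end of the path at B3LYP/def2-SVP//B3LYP-D3(BJ)/def2-SVP in the gas phase. The next functional in the series yields a barrier of 48.9 kcal/mol in electronic energy above the minimum at the reactant end of the path at M06-2X/def2-TZVP//B3LYP-D3(BJ)/def2-SVP in the gas phase. The third functional yields a barrier of 48.7 kcal/mol in electronic energy above the minimum at the reactant end of the path at ωB97M-V/def2-TZVP//B3LYP-D3(BJ)/def2-SVP in the gas phase.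

What lies at the other end of the path? At the geometry's own level the calculation gives a reaction energy of -39.2 kcal/mol in electronic energy between the minima at the two ends of the path at B3LYP-D3(BJ)/def2-SVP in the gas phase. The same functional taken alone gives a reaction energy of -38.7 kcal/mol in electronic energy between the minima at the two ends of the path at B3LYP/def2-SVP//B3LYP-D3(BJ)/def2-SVP in the gas phase. Next comes a reaction energy of -36.3 kcal/mol in electronic energy between the minima at the two ends of the path at M06-2X/def2-TZVP//B3LYP-D3(BJ)/def2-SVP in the gas phase. The series closes with a reaction energy of -33.3 kcal/mol in electronic energy between the minima at the two ends of the path at ωB97M-V/def2-TZVP//B3LYP-D3(BJ)/def2-SVP in the gas phase.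

The shifts of the barrier are taken in the same order of levels. According to the calculation, at B3LYP-D3(BJ)/def2-SVP, in electronic energy, the D3(BJ) dispersion term moves the barrier, counted from the minimum at the reactant end of the path, by 0.4 kcal/mol, which counts as about the same. For the second functional, going from B3LYP-D3(BJ)/def2-SVP to M06-2X/def2-TZVP//B3LYP-D3(BJ)/def2-SVP, in electronic energy in the gas phase, raises the barrier, counted from the minimum at the reactant end of the path, by 6.4 kcal/mol. For the third, going from B3LYP-D3(BJ)/def2-SVP to ωB97M-V/def2-TZVP//B3LYP-D3(BJ)/def2-SVP, in electronic energy in the gas phase, raises the barrier, counted from the minimum at the reactant end of the path, by 6.1 kcal/mol.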